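In `C#[C:4][C:3](=O)[O:7][C:5](=O)O>>C#[C:4][C:5](=O)O.O=[C:3]=[O:7]`, an ethynyl group and a carbonyl oxygen sit on C3, a carbonyl oxygen and a hydroxyl group sit on C5, and O7 bridges the two carbons. The class of this step gathers steps that start from one molecule, drawn from two public data sets and recomputed alike, in each of which, as here, a carbon-carbon bond forms, a carbon-carbon bond breaks, a carbon-oxygen bond breaks and a carbon-oxygen single bond becomes a double bond. Of a structure only the changing bonds, and which of them have an atom in common, decide on membership; 10 non-hydrogen atoms is the largest member's size. The reactant `C#[C:4][C:3](=O)[O:7][C:5](=O)O` is a mixed anhydride, with a propiolic acid half on the C3 side and a carbonic acid half on the C5 side. C4 is the inner alkyne carbon, triple-bonded to a terminal carbon that bears the one alkyne hydrogen. Nothing in the drawing carries a formal charge, and the reactant holds no ring. One molecule goes in and two come out. C3-C4 breaks and C5-C4 forms, so the ethynyl group passes from C3 to C5. C5-O7 breaks and C3-O7 rises to a double bond. At the saddle point C3, C4, C5 and O7 make up a ring of four atoms. What is new in the products is the C5-C4 bond of propiolic acid `C#[C:4][C:5](=O)O`, where C5 now bears the ethynyl group, the carbonyl oxygen and the hydroxyl group, and the new double bond of carbon dioxide `O=[C:3]=[O:7]`, where C3 bears O7 and its carbonyl oxygen. On geometries from B3LYP-D3(BJ)/def2-SVP throughout: electronic energies in the gas phase, with barriers from the minimum at the reactant end of the path. -2.8 kcal/mol: by so much this step's barrier moves from M06-2X/def2-TZVP, 65.2 kcal/mol, to ωB97M-V/def2-TZVP, 62.4 kcal/mol. In its class, 107 steps computed alike, the same change comes to -1.2 kcal/mol in the median and to between -2.2 kcal/mol and 0.0 kcal/mol in eight of ten: this step lies under the lower end of that span. The barrier at ωB97M-V/def2-TZVP of a next step computed alike is estimated by its barrier at M06-2X/def2-TZVP with the class's median added, give or take 1.2 kcal/mol: of the steps counted, eight of ten or more bear that out. This step's own barriers, 65.2 kcal/mol at M06-2X/def2-TZVP and 62.4 kcal/mol at ωB97M-V/def2-TZVP, differ by 2.8 kcal/mol; adding the median gives 64.0 kcal/mol and leaves 1.6 kcal/mol: outside the allowance. The 107 steps counted include this step.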